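Groups on and next to the reacting atoms, read off the drawing: `C=CC[N+:3](=[CH2:8])[O-:1].O=C1OC[CH:7]=[CH:4]1>>C=CC[N:3]1[CH2:8][C@@H:4]2C(=O)OC[C@@H:7]2[O:1]1`. As drawn, from left to right, this step is a 1,3-dipolar cycloaddition of a nitrone to an alkene.

The nitrone is `C=CC[N+:3](=[CH2:8])[O-:1]`. N3 carries the formal plus charge, an allyl group, a double bond to C8 and a bond to O1, and O1 carries the formal minus charge. C8 is a bare methylene end with two hydrogens and no other substituent. The double bond of the allyl group lies outside the reacting atoms and stays as drawn.

The alkene is `O=C1[CH:4]=[CH:7]CO1`, a five-membered cyclic ester with one double bond in the ring, C4-C7. Each of these two carbons bears one hydrogen. C4 is bonded directly to the carbonyl carbon of the ester. C7 is bonded to the ring methylene, and that methylene carries the ring oxygen of the ester.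

Two bonds form. C8-C4 joins the methylene end of the nitrone to the alkene carbon beside the carbonyl, and O1-C7 joins the nitrone oxygen to the alkene carbon beside the ring methylene. C8-N3 drops to a single bond, and C4-C7 drops to a single bond.

The product has a new five-membered ring made of O1, N3, C8, C4 and C7, fused to the ester ring along C4-C7. N3 keeps its allyl group and, like O1, has lost its formal charge. C4 and C7 are now stereocentres, each bearing one hydrogen.

Gas phase, electronic energies, barriers from the complex of the two partners; the geometries come from B3LYP-D3(BJ)/def2-SVP. Counted from the separated molecules this step's barrier at B3LYP-D3(BJ)/def2-SVP is 1.4 kcal/mol: the two first bind to a complex 13.0 kcal/mol below them, and it is from that complex that the climb to the saddle point starts; so the barriers here count from it. The depth of the complex is no sharp number here: in a double-zeta basis close partners borrow each other's basis functions, and that lowers both the complex and the transition state by a few kcal/mol against the separated molecules. 14.4 kcal/mol at B3LYP-D3(BJ)/def2-SVP, 16.7 kcal/mol at ωB97M-V/def2-TZVP: this step's barrier moves by +2.3 kcal/mol between the two. In its class, 386 steps computed alike, the same change comes to +2.8 kcal/mol in the median and to between +1.4 kcal/mol and +4.1 kcal/mol in eight of ten: this step lies inside that span. In eight of ten or more of these steps the class's median, added to the barrier at B3LYP-D3(BJ)/def2-SVP, gave the barrier at ωB97M-V/def2-TZVP to within 1.4 kcal/mol: on a next step of the class computed alike allow for that much. On this step itself 14.4 kcal/mol with the median added gives 17.2 kcal/mol, 0.5 kcal/mol from the 16.7 kcal/mol at ωB97M-V/def2-TZVP: within that allowance; with nothing added the two barriers lie 2.3 kcal/mol apart; this step is one of the 386 steps counted.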